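`O=[N+]([O-])c1ccc([C:8]2=[CH:4][C@@H:11]3[C:9](C(F)(F)F)=[CH:10][C@H:7]2[C:5](=O)[O:6]3)cc1>>O=[C:5]=[O:6].O=[N+]([O-])c1ccc(-[c:8]2[cH:7][cH:10][c:9](C(F)(F)F)[cH:11][cH:4]2)cc1`

`CS[C:8]1=[CH:4][C@H:11]2[C:9](C(F)(F)F)=[CH:10][C@@H:7]1[C:5](=O)[O:6]2>>O=[C:5]=[O:6].CS[c:8]1[cH:7][cH:10][c:9](C(F)(F)F)[cH:11][cH:4]1`

Read from left to right, both reactions drawn here are of one class: each is a retro-Diels-Alder loss of carbon dioxide from the bicyclic adduct of a 2-pyrone and an alkyne.

The same in the 4-nitrophenyl member and the methylthio member: the bicyclic lactone core and the two bonds that break. The carbocycle is six-membered, running C7, C8, C4, C11, C9, C10, with double bonds drawn at C8-C4 and C10-C9. C7 and C11 are the bridgeheads, and a two-atom bridge joins them: the carbonyl carbon C5 on C7 and the ring oxygen O6 on C11, with C5 and O6 bonded to each other. A trifluoromethyl group is on C9 in both, next to bridgehead C11.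

Two bonds break, C7-C5 and C11-O6, and no bond forms between atoms that were apart. The bridge leaves as carbon dioxide, in which O6-C5 rises to a double bond. In the six-membered ring, C7-C8, C7-C10, C11-C4 and C9-C11 gain double-bond character, and the six carbons end up as a benzene ring.

The one change is the group on C8. In the 4-nitrophenyl member, C8 carries a phenyl ring with a nitro group at its para position; in the methylthio member, C8 carries a sulfur atom, which carries a methyl group. C8 is in neither breaking bond: it is the ring atom next to bridgehead C7.

Carbon dioxide is one product of both. The other is a benzene ring with the trifluoromethyl group on C9 and the varied group on C8, para to each other: a nitro-substituted biaryl from the 4-nitrophenyl member, an aryl methyl sulfide from the methylthio member.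

Gaps of 1.0 kcal/mol or less are left uncalled; the barriers are given at B3LYP-D3(BJ)/def2-SVP, in the gas phase, all of them; either member's barrier starts from the reactant at its lowest located minimum; each structure is optimised at B3LYP-D3(BJ)/def2-SVP, and the harmonic frequencies are computed on it at the same level; the free energies are for 298.15 K, each molecule taken as an ideal gas at 1 atm.

In electronic energy the barrier is 14.4 kcal/mol for the 4-nitrophenyl member and 12.4 kcal/mol for the methylthio member, a gap of 2.0 kcal/mol with the methylthio member as the lower.

The barriers in free energy are 12.5 kcal/mol for the 4-nitrophenyl member and 11.1 kcal/mol for the methylthio member; the gap is 1.4 kcal/mol, and the lower barrier is the methylthio member's.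

Between electronic energy and free energy the two barriers move by -1.9 kcal/mol (the 4-nitrophenyl member) and -1.3 kcal/mol (the methylthio member); taken as the methylthio member's barrier less the 4-nitrophenyl member's, the gap is -2.0 kcal/mol in electronic energy and -1.4 kcal/mol in free energy, a move of 0.6 kcal/mol.

Across 329 counted pairs of 247 reactions in this class, the sizes of the moves have these medians: 1.9 kcal/mol for a barrier, 0.2 kcal/mol for a gap; for eight of ten gaps the move is 0.4 kcal/mol or less; the order that is called in electronic energy, in 129 pairs, stands in free energy in 103, is turned round in none and is too close to call in 26; the class's count takes in this pair too.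

If a further pair of this class is in question, the gap in free energy is estimated as the gap in electronic energy, plus or minus 0.4 kcal/mol in eight cases of ten; against a gap's 0.2 kcal/mol, a barrier's own median move is 1.9 kcal/mol: twice as much or more; none of these numbers says how accurate the harmonic treatment is.

Worked on this pair: a move of 0.6 kcal/mol, beyond the allowance of 0.4 kcal/mol; and the order stands: the lower barrier is the methylthio member's in electronic energy and in free energy.

How often such an estimate holds was counted on some computed cases of the class; for further cases it may hold less often.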